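Question: for the ring closure `[H]/[N:7]=[C:1](/C)[C:3](C)=[C:5](O)O>>C[C:3]1=[C:1](C)[NH:7][C:5]1(O)O`, how high is the barrier, how long is the forming bond at the saddle point, and where on the path does that saddle point lie?

The forecaster could see the two drawn structures, the list of bonds that change, and the method and medium that would be used. It could see no energy, no length and no bond order from the calculation.

The structures themselves say this. In the reactant `[H]/[N:7]=[C:1](/C)[C:3](C)=[C:5](O)O` the imine nitrogen N7 is joined to C1, C1 to C3, and C3 to C5, which carries two hydroxyl groups. C1 and C3 each carry a methyl group. In the product `C[C:1]1=[C:3](C)[C:5](O)(O)[NH:7]1` these four atoms make a ring. C5-N7 forms. C5-C3 drops to a single bond. C3-C1 rises to a double bond. C1-N7 drops to a single bond. The hydrogen on N7 stays where it is, so the step moves no proton. The reacting atoms at the saddle point form a ring of four atoms.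

From these structures the forecaster reasoned that closing a conjugated chain of four atoms to a small ring should cost energy and should give up the conjugation. It thought that the hydroxyl groups on C5 would help the product carbon somewhat. The forecaster judged that the nitrogen end should attack a little more readily than a carbon end would, so that the barrier should come out somewhat below that of an all-carbon closure. It expected the barrier still to be high, since the partly made bond would have to bend while both ends twist. The forecaster argued that the product should be the less stable partner, so that the saddle point should look like the product. It therefore expected a late transition state, and it expected the forming bond to be already fairly short there.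

Now the calculation, geometry before energy. The saddle point has a single imaginary frequency of 517i cm-1. There the calculation gives C5-N7 measuring 2.17 Å at the transition state, and for the closed ring it gives C5-N7 measuring 1.52 Å at the product end of the path. On what the next numbers mean, the bond orders are of Wiberg's kind, in the IAO basis and the charges are IAO charges, at B3LYP-D3(BJ)/def2-SVP. The calculation gives a bond order of 0.44 for C5-N7 at the transition state, and C5-N7 stands at 46% of its change in bond order. Around the ring it finds a bond order of 1.11 for C5-C3, a bond order of 1.59 for C3-C1 and a bond order of 1.24 for C1-N7. As for the course of these changes, along the path the bonds change in one stage. For the two atoms that join, the calculation gives 0.41 e on C5 at the reactant end of the path and -0.49 e on N7. At the saddle point it gives 0.47 e on C5 at the transition state and -0.60 e on N7.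

The energies need a convention: the level is ωB97M-V/def2-TZVP//B3LYP-D3(BJ)/def2-SVP in the gas phase and the energies are given in electronic energy, unless something else is named; a barrier is counted from the minimum at the reactant end of the path. The calculation gives a barrier of 46.8 kcal/mol in electronic energy above the minimum at the reactant end of the path at ωB97M-V/def2-TZVP//B3LYP-D3(BJ)/def2-SVP in the gas phase. For the whole step it gives a reaction energy of 12.5 kcal/mol in electronic energy between the minima at the two ends of the path at ωB97M-V/def2-TZVP//B3LYP-D3(BJ)/def2-SVP in the gas phase.

The guesses can now be taken one by one. On the height of the climb, the blind forecast of 36.0 kcal/mol for the barrier in electronic energy above the minimum at the reactant end of the path at ωB97M-V/def2-TZVP//B3LYP-D3(BJ)/def2-SVP in the gas phase came out 10.8 kcal/mol too low. On the new bond, the blind forecast of 2.05 Å for C5-N7 at the transition state came out 0.12 Å too short, which counts as a hit. On the place of the saddle point along the path, the blind forecast that the transition state would be late does not hold: this is a central transition state.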